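`[CH2:8]=[N+:5]=[N-:1].C[C:2](C)=[N:6]C(F)(F)F`

Two bonds have to be made, C8-C2 and N1-N6, in the reaction `[CH2:8]=[N+:5]=[N-:1].C[C:2](C)=[N:6]C(F)(F)F>>C[C:2]1(C)[CH2:8][N:5]=[N:1][N:6]1C(F)(F)F`. The step drawn here, read from left to right, is a 1,3-dipolar cycloaddition of a diazo compound to an imine. One reactant, `[CH2:8]=[N+:5]=[N-:1]`, is diazomethane: C8 is its methylene end, with two hydrogens, N5 its central nitrogen, formally positive, and N1 its terminal nitrogen, formally negative. The other reactant, `C[C:2](C)=[N:6]C(F)(F)F`, is an imine whose double bond joins C2 to N6. Two methyl groups stand on C2, and a trifluoromethyl group stands on N6. The product, `C[C:2]1(C)[CH2:8][N:5]=[N:1][N:6]1C(F)(F)F`, is one neutral molecule holding a five-membered ring of two carbon and three nitrogen atoms. The new bond C8-C2 joins the methylene end of the diazo compound to the imine carbon, and the new bond N1-N6 joins its terminal nitrogen to the imine nitrogen. No connection between atoms is gone on the product side. C8-N5 drops to a single bond, and C2-N6 drops to a single bond. The formal charges on N5 and N1 are absent from the product as drawn. With C8-C2 in place, C2 is a quaternary ring carbon; with N1-N6 in place, N6 is a ring nitrogen carrying the trifluoromethyl group. The class is one in which two molecules become one; each reaction energy is the difference between the separate, relaxed molecules of the two sides: what the product side has, less what the reactant side has; the level is B3LYP-D3(BJ)/def2-SVP in the gas phase, for geometries and harmonic frequencies too; free energies are for ideal gases at 298.15 K, each species at 1 atm. The electronic reaction energy of this step, -21.5 kcal/mol, becomes -2.9 kcal/mol in free energy: the correction amounts to +18.6 kcal/mol. The entropy term alone comes to +14.8 kcal/mol: the product is one molecule where two moved and turned freely, and that motion is now vibration; the rest of the correction, +3.8 kcal/mol, is zero-point energy and thermal enthalpy. Whatever the class, over 22,021 computed steps in which two molecules become one, the largest with 28 non-hydrogen atoms, the middle one of the corrections is +18.1 kcal/mol; four in five stay between +16.1 kcal/mol and +19.7 kcal/mol; so a step of no known class is estimated by its electronic reaction energy plus 18.1 kcal/mol, with 2.0 kcal/mol as the margin. The margin is too narrow for some kinds of joining, though, whose correction is only about 15 kcal/mol. In this class by itself 68 steps are counted: a median correction of +18.6 kcal/mol, with four in five from +17.5 kcal/mol to +19.5 kcal/mol; this step lies inside that range. To estimate the reaction energy in free energy of a further step of this class, add 18.6 kcal/mol to its electronic reaction energy and allow 1.1 kcal/mol, as far as that range reaches from the median; both margins are on the correction between the two kinds of energy, neither on the level's own error. For this step the coarser estimate is -3.4 kcal/mol, the computed value -2.9 kcal/mol: 0.5 kcal/mol away, inside the coarser rule's margin of 2.0 kcal/mol. With the class's median, -21.5 kcal/mol plus 18.6 kcal/mol, the estimate for this step, -2.9 kcal/mol, meets the computed value to the tenth; on this step the class's rule is the closer of the two.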